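We start with the bonds that have to be made and broken, labelled on the board as `C[C:6](=[O:5])[N-:3][N+:2]#[C:1]c1ccoc1>>C[c:6]1[o:5][c:1](-c2ccoc2)[n:2][n:3]1`. C1-O5 is the bond that forms. No bond breaks in this drawing. Around the new bond the rest of the chain reorganises: C6-O5 drops to a single bond, N3-C6 rises to a double bond, and the triple bond C1-N2 becomes a double bond. The reactant carries a formal negative charge on N3 and a formal positive charge on N2, and the product carries neither. The product is a neutral five-membered ring.

As drawn, from left to right, this step is a ring closure of an N-acyl nitrile imine to a 1,3,4-oxadiazole.

So what do we call its barrier? How high does the saddle point stand, and how far does that number move when we change the kind of energy, the level or the medium?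

We need a convention: what follows is electronic energy at ωB97M-V/def2-TZVP on geometries from B3LYP-D3(BJ)/def2-SVP in the gas phase wherever nothing else is named, with each barrier counted from the reactant at its lowest located minimum. On that footing the calculation finds a 4.1 kcal/mol barrier in electronic energy above the reactant at its lowest located minimum at ωB97M-V/def2-TZVP//B3LYP-D3(BJ)/def2-SVP in the gas phase.

Now we walk through the kinds of energy. With the zero-point term in place, the step shows a 3.8 kcal/mol barrier in electronic energy with zero-point energy above the reactant at its lowest located minimum at ωB97M-V/def2-TZVP//B3LYP-D3(BJ)/def2-SVP in the gas phase. Enthalpy comes next, with a 3.1 kcal/mol barrier in enthalpy above the reactant at its lowest located minimum at ωB97M-V/def2-TZVP//B3LYP-D3(BJ)/def2-SVP in the gas phase. The step then has a 5.5 kcal/mol barrier in free energy (harmonic, 1 atm) above the reactant at its lowest located minimum at ωB97M-V/def2-TZVP//B3LYP-D3(BJ)/def2-SVP in the gas phase. Turning to the low modes, we write down a 4.7 kcal/mol barrier in free energy (low modes after Grimme, 1 atm) above the reactant at its lowest located minimum at ωB97M-V/def2-TZVP//B3LYP-D3(BJ)/def2-SVP in the gas phase.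

The standard state of a dissolved species is the reference concentration, fixed by convention, at which its free energy is quoted. At that reference the step has a 5.5 kcal/mol barrier in free energy (harmonic, 1 M) above the reactant at its lowest located minimum at ωB97M-V/def2-TZVP//B3LYP-D3(BJ)/def2-SVP in the gas phase. Beside it stands a 4.7 kcal/mol barrier in free energy (low modes after Grimme, 1 M) above the reactant at its lowest located minimum at ωB97M-V/def2-TZVP//B3LYP-D3(BJ)/def2-SVP in the gas phase.

What happens if we keep the structures and change the functional and the basis set? Keeping the structures of the saddle point and of the minima on both sides as B3LYP-D3(BJ)/def2-SVP gave them, the barrier in electronic energy above the reactant at its lowest located minimum in the gas phase is 6.3 kcal/mol at B3LYP-D3(BJ)/def2-SVP, 7.4 kcal/mol at M06-2X/def2-TZVP, 5.4 kcal/mol at ωB97X-D/6-311+G(d,p), 6.6 kcal/mol at ωB97X-D/def2-SVP and 4.1 kcal/mol at ωB97M-V/def2-TZVP.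

We can also take the levels one at a time against the level of the geometries. Here, in electronic energy in the gas phase, the change from B3LYP-D3(BJ)/def2-SVP to M06-2X/def2-TZVP//B3LYP-D3(BJ)/def2-SVP raises the barrier, counted from the reactant at its lowest located minimum, by 1.1 kcal/mol. Next, in electronic energy in the gas phase, the change from B3LYP-D3(BJ)/def2-SVP to ωB97X-D/6-311+G(d,p)//B3LYP-D3(BJ)/def2-SVP moves the barrier, counted from the reactant at its lowest located minimum, by 0.9 kcal/mol, which counts as about the same. Then, in electronic energy in the gas phase, the change from B3LYP-D3(BJ)/def2-SVP to ωB97X-D/def2-SVP//B3LYP-D3(BJ)/def2-SVP moves the barrier, counted from the reactant at its lowest located minimum, by 0.3 kcal/mol, which counts as about the same.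

What happens to the barrier once a continuum medium surrounds the molecule? We take the models one by one. Going from the gas phase to a conductor-like polarizable continuum model of acetonitrile at B3LYP-D3(BJ)/def2-SVP, in electronic energy, moves the barrier, counted from the reactant at its lowest located minimum, by 0.7 kcal/mol, which counts as about the same. Next, going from the gas phase to the SMD (solvation model based on density) continuum model of acetonitrile at B3LYP-D3(BJ)/def2-SVP, in electronic energy, moves the barrier, counted from the reactant at its lowest located minimum, by 0.7 kcal/mol, which counts as about the same. Then, going from the gas phase to a conductor-like polarizable continuum model of toluene at B3LYP-D3(BJ)/def2-SVP, in electronic energy, moves the barrier, counted from the reactant at its lowest located minimum, by 0.3 kcal/mol, which counts as about the same. Finally, going from the gas phase to the SMD (solvation model based on density) continuum model of toluene at B3LYP-D3(BJ)/def2-SVP, in electronic energy, moves the barrier, counted from the reactant at its lowest located minimum, by 0.9 kcal/mol, which counts as about the same.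

Where does the step lead? The step has a reaction energy in electronic energy between the minima at the two ends of the path at B3LYP-D3(BJ)/def2-SVP in the gas phase that comes to -33.4 kcal/mol. The ring closure shows a reaction energy in electronic energy between the minima at the two ends of the path at ωB97M-V/def2-TZVP//B3LYP-D3(BJ)/def2-SVP in the gas phase that comes to -42.6 kcal/mol.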